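`CC(C)O[C:2]1=[C:8](Cl)[C:6](=[O:9])[C:10](=[O:5])[O:3]1`

What does swapping the isopropoxy group on C2 for a 4-acetylphenyl group do to the loss of carbon monoxide from this ring?

Good question, and the place to begin is the drawing. The two reactants are `CC(C)OC1=C(Cl)C(=O)C(=O)O1` and `CC(=O)c1ccc(C2=C(Cl)C(=O)C(=O)O2)cc1`. Each is a five-membered ring with one ring oxygen and two neighbouring carbonyl groups. In the labelled form, `CC(C)O[C:2]1=[C:8](Cl)[C:6](=[O:9])[C:10](=[O:5])[O:3]1`, C2 is joined to O3 and doubly bonded to C8, C8 carries the chlorine, and C6 and C10 are the two carbonyl carbons, with O9 on C6 and O5 on C10. The group that varies sits directly on C2, a reacting atom. In one member it is attached through an oxygen, and in the other through a carbon of a phenyl ring with an acetyl group para to C2.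

Now follow the bonds. O3-C10 and C10-C6 break, and C10 leaves with O5 as carbon monoxide, `[C-]#[O+]`. O3-C2 rises to a double bond, C8-C2 drops to a single bond, C6-C8 rises to a double bond, and C10-O5 rises to a triple bond. What remains is `CC(C)OC(=O)C(Cl)=C=O` for the isopropoxy member and `CC(=O)c1ccc(C(=O)C(Cl)=C=O)cc1` for the 4-acetylphenyl member.

From the structures alone, the forecaster reasoned that C2 would be left electron poor as the ring opens. It expected that carbon to demand donation from its substituent. The forecaster judged an oxygen lone pair to be a far better donor there than an aryl ring. It thought the para acetyl group would make the ring a net acceptor with little help to offer. The forecaster concluded that the isopropoxy member should have the lower barrier, and it guessed at the size of the gap.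

The level is ωB97M-V/def2-TZVP//B3LYP-D3(BJ)/def2-SVP in the gas phase and the energies are given in electronic energy, unless something else is named; a barrier is counted from the reactant at its lowest located minimum. The blind forecast that the isopropoxy member would have the lower barrier holds: the barrier in electronic energy above the reactant at its lowest located minimum at ωB97M-V/def2-TZVP//B3LYP-D3(BJ)/def2-SVP in the gas phase for the isopropoxy member, 19.4 kcal/mol, is lower than that for the 4-acetylphenyl member, 32.6 kcal/mol. On the size of the difference, the blind forecast of 3.0 kcal/mol for the gap by which the isopropoxy member would lie below the other, both barriers taken in electronic energy above the reactant at its lowest located minimum at ωB97M-V/def2-TZVP//B3LYP-D3(BJ)/def2-SVP in the gas phase, came out 10.2 kcal/mol too small. The barrier in electronic energy above the reactant at its lowest located minimum at ωB97M-V/def2-TZVP//B3LYP-D3(BJ)/def2-SVP in the gas phase of the isopropoxy member lies 13.2 kcal/mol below that of the 4-acetylphenyl member. For the method behind the geometries, the barrier in electronic energy above the reactant at its lowest located minimum at B3LYP-D3(BJ)/def2-SVP in the gas phase for the 4-acetylphenyl member, 35.0 kcal/mol, is higher than that for the isopropoxy member, 21.1 kcal/mol.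

Now look at each transition state, one bond at a time. Bond orders are Wiberg bond orders in the IAO basis, at B3LYP-D3(BJ)/def2-SVP. O3 is bonded to C2. The bond to ask about next is O3-C10. The two members are about the same in the O3-C10 distance and the share of its change in bond order that O3-C10 has made, all at the transition state.

The other breaking bond is C10-C6, between the two carbonyl carbons. For its length, C10-C6 at the transition state of the 4-acetylphenyl member, 2.15 Å, is longer than that bond at the transition state of the isopropoxy member, 2.05 Å. As for its bond order, the share of its change in bond order that C10-C6 has made at the transition state of the 4-acetylphenyl member, 66%, is larger than that at the transition state of the isopropoxy member, 57%.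

Within each member, the two breaking bonds can also be set against each other. O3-C10 is further along than C10-C6 at the transition state of the 4-acetylphenyl member, and at the transition state of the isopropoxy member, C10-C6 is less advanced than O3-C10. Along the path, the transition state is late in both members.

The remaining thing to read is where the step ends, with the products apart. The reaction energy in electronic energy between the separate, relaxed molecules of the two sides at ωB97M-V/def2-TZVP//B3LYP-D3(BJ)/def2-SVP in the gas phase for the isopropoxy member, 6.1 kcal/mol, is lower than that for the 4-acetylphenyl member, 20.1 kcal/mol.

Does the C10-C6 distance at the transition state go along with the barrier in this pair?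

In this pair the lower barrier in electronic energy above the reactant at its lowest located minimum at ωB97M-V/def2-TZVP//B3LYP-D3(BJ)/def2-SVP in the gas phase goes with the shorter C10-C6 distance at the transition state.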